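The ring of atoms in which the bonds change in `[CH2:1]=[N+:2]=[N-:4].CO/[CH:8]=[CH:3]/C>>CO[C@@H:8]1[N:4]=[N:2][CH2:1][C@H:3]1C` has five members at the transition state: C1, N2, N4, C8 and C3. Three of them come from `[CH2:1]=[N+:2]=[N-:4]`, diazomethane, a chain in which the methylene carbon C1 is joined to the inner nitrogen N2 and N2 to the terminal nitrogen N4. As drawn, both links of that chain are double bonds, N2 carries a formal positive charge and N4 a formal negative charge. The other two come from `C/[CH:3]=[CH:8]/OC`, where C8 and C3 share a carbon-carbon double bond. C8 bears a methoxy group and C3 a methyl group, and these two groups stand trans across the double bond. The chain has two ends and the alkene has two carbons, so two pairings are possible. The drawn reaction joins the methylene end to the carbon with the methyl group and the terminal nitrogen to the carbon with the methoxy group. C1-C3 and N4-C8 are the two bonds that form. C1-N2 drops to a single bond, and C3-C8 drops to a single bond. N2-N4 is drawn as a double bond on both sides of the arrow, and the drawn product carries no formal charges. The product `CO[C@@H:8]1[N:4]=[N:2][CH2:1][C@H:3]1C` is a five-membered ring with the sequence C1, N2, N4, C8, C3. In it C1 is a methylene group between N2 and C3. C8 holds the methoxy group and one hydrogen and is bonded to N4 and C3, while C3 holds the methyl group and one hydrogen and is bonded to C1 and C8. Both C3 and C8 are stereocentres in the drawn product. Energies are electronic, at B3LYP-D3(BJ)/def2-SVP; the barrier is counted from the complex of the two partners; each number in a solvent rests on single points at the gas-phase geometries and is set against the gas phase; 0.5 kcal/mol or less counts as about the same. The calculation gives a barrier of 20.6 kcal/mol in the gas phase for this step. For acetonitrile, the conductor-like model lowers the barrier by 0.1 kcal/mol; SMD lowers it by 0.4 kcal/mol: both count as about the same as in the gas phase. For toluene, the conductor-like model leaves the barrier unchanged to the tenth of a kcal/mol; SMD lowers it by 0.4 kcal/mol: both count as about the same as in the gas phase. Acetonitrile and toluene leave the barrier about where the other does, 0.1 kcal/mol apart, both in the conductor-like model. The charges are IAO charges. The labelled atoms are the methylene carbon C1, the nitrogens N2 and N4, and the alkene carbons C3 and C8; at them C1-C3 and N4-C8 form, C1-N2 and C3-C8 drop to single bonds, and N2-N4 stays drawn as a double bond. The labelled atoms bear 0.30 e less charge, whatever its sign, at the transition state than at the reactant end of the path. Of every 100 steps computed alike whose labelled atoms bear over 0.10 e less charge, signs aside, at the transition state, acetonitrile in the conductor-like model lowers the barrier in 31, leaves it about the same in 36 and raises it in 33: this step is one of the 36 with about the same barrier; in SMD acetonitrile leaves this step's barrier about the same.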